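Step to work through: `C[C:8]1=[N+:2]([O-:1])CCC1.C[C:9]#[C:7]c1ccco1>>C[C@@:8]12CCC[N:2]1[O:1][C:9](C)=[C:7]2c1ccco1`. Two bonds form, C8-C7 and O1-C9, and none breaks outright. C8-N2 drops to a single bond in the same step.

Reading the left-hand molecule: C8 carries a methyl group and is doubly bonded to N2. N2 carries O1 and a formal positive charge, and O1 carries the negative charge. C8 and N2 belong to a ring of five atoms, closed by three methylene groups. In the other molecule, C7 carries a furan ring, C9 carries a methyl group, and C7-C9 is a triple bond.

On the product side the formal charges are gone and C7-C9 is a double bond. C8 now has four neighbours: its methyl group, a ring methylene, N2 and C7. The new ring runs through C8, N2, O1, C9 and C7, and it shares C8-N2 with the old ring. At the saddle point the reacting atoms form a ring of five atoms.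

The step drawn here, read from left to right, is a 1,3-dipolar cycloaddition of a nitrone to an alkyne.

The saddle point and the minima on both sides were optimised at B3LYP-D3(BJ)/def2-SVP, and every other level here is a single point on those geometries. So the open questions are these. How high does the saddle point stand above the two separated molecules? How far does that number differ from one level to the next? What is the energy of the whole step?

For the energies, what follows is electronic energy at B3LYP-D3(BJ)/def2-SVP in the gas phase, with each barrier counted from the separated molecules, wherever nothing else is named.

Shifts go down in these notes ahead of the barriers. The level that shares its functional's name with the geometry's level comes up for comparison, and set against B3LYP-D3(BJ)/def2-SVP, B3LYP/6-31G(d)//B3LYP-D3(BJ)/def2-SVP raises the barrier, counted from the separated molecules, by 10.2 kcal/mol (this shift includes the effect of dropping the dispersion correction); both barriers are in electronic energy in the gas phase. Next in line is the remaining level: set against B3LYP-D3(BJ)/def2-SVP, M06-2X/6-311+G(d,p)//B3LYP-D3(BJ)/def2-SVP raises the barrier, counted from the separated molecules, by 4.5 kcal/mol; both barriers are in electronic energy in the gas phase.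

So what does reaching this one saddle point cost at each level? On the geometries optimised at B3LYP-D3(BJ)/def2-SVP, the saddle point's and those of the minima on both sides, the barrier in electronic energy above the separated molecules in the gas phase comes to 6.9 kcal/mol at B3LYP-D3(BJ)/def2-SVP, 17.1 kcal/mol at B3LYP/6-31G(d) and 11.4 kcal/mol at M06-2X/6-311+G(d,p).

And the whole step, from the separated molecules to the bicyclic product? The order of levels stays the same, beginning with the geometry's own. The calculation places the step at a reaction energy of -48.2 kcal/mol in electronic energy between the separate, relaxed molecules of the two sides at B3LYP-D3(BJ)/def2-SVP in the gas phase.

The second level in line has a reaction energy of -38.6 kcal/mol in electronic energy between the separate, relaxed molecules of the two sides at B3LYP/6-31G(d)//B3LYP-D3(BJ)/def2-SVP in the gas phase.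

The third has a reaction energy of -49.1 kcal/mol in electronic energy between the separate, relaxed molecules of the two sides at M06-2X/6-311+G(d,p)//B3LYP-D3(BJ)/def2-SVP in the gas phase.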